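The question is which bonds change in the step `[CH:5]#[N+:6][CH2-:1].CC[C:2]1=[CH:8]CCCC1>>CC[C@@:2]12CCCC[C@@H:8]1[CH2:1][N:6]=[CH:5]2`, and what barrier the calculation gives for it. In `[CH:5]#[N+:6][CH2-:1]`, C5 carries one hydrogen and a triple bond to N6, N6 bears the positive charge, and C1 is a methylene end with the negative charge. In `CC[C:2]1=[CH:8]CCCC1`, a six-membered carbocycle, the ring double bond lies between C2 and C8; C2 carries an ethyl group and C8 one hydrogen, and the other four ring carbons are methylene groups. The step drawn here, read from left to right, is a 1,3-dipolar cycloaddition of a nitrile ylide to an alkene. Two bonds form: C5-C2 and C1-C8. C2-C8 drops to a single bond. In the product `CC[C@:2]12[CH:5]=[N:6][CH2:1][C@H:8]1CCCC2`, a five-membered ring runs through C2, C5, N6, C1 and C8 and shares C2-C8 with the six-membered carbocycle. N6 has a double bond to C5 and no charge, and C1 is an uncharged ring methylene group. C2 has four carbon neighbours, the ethyl group among them, while C8 has three and its hydrogen. Both are stereocentres as drawn. A solvent model enters by single points alone, on the geometries optimised in the gas phase; as its zero a barrier has the separated molecules; the level is B3LYP-D3(BJ)/def2-SVP throughout, and the kind of energy is electronic. In the gas phase this step's barrier is 11.0 kcal/mol; in a conductor-like polarizable continuum model of toluene it is 12.4 kcal/mol, a shift of +1.4 kcal/mol with the change of medium. Among the steps counted for the class, 166 in all, the barrier shifts by a median of +1.0 kcal/mol, in eight of ten steps by +0.5 kcal/mol to +1.5 kcal/mol; this step belongs to those counted and lies within that span. Turning to a further step of this class, its barrier in the gas phase plus 1.0 kcal/mol stands for the one in the conductor-like model of toluene; the margin that goes with the estimate is 0.5 kcal/mol, the farthest that the span runs from its median; the margin speaks of the shift alone and leaves open whether the continuum model is right. For the step at hand, 11.0 kcal/mol plus 1.0 kcal/mol gives 12.0 kcal/mol, while the conductor-like model of toluene gives 12.4 kcal/mol, so that 0.4 kcal/mol lies between the two, inside the margin; had nothing been added, 1.4 kcal/mol would lie between the two.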